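How can a nitrogen and an oxygen trade carbons in a single step, and what does the trade cost?

Start with the drawing: `N[NH:1][CH2:3][CH:5](O)[OH:4]>>N[NH:1][CH:5](O)[CH2:3][OH:4]`. On the left, C3 is a methylene carbon carrying the hydrazino nitrogen N1, and its neighbour C5 carries two hydroxyl groups, one of them through O4. On the right, C5 carries N1 and the other hydroxyl group, and C3 carries O4. Two bonds form, C5-N1 and C3-O4. Two bonds break, C5-O4 and C3-N1. The reacting atoms C3, N1, C5 and O4 form a ring of four atoms at the transition state. Whenever bonds and charges come up below, the bond orders are of Wiberg's kind, in the IAO basis and the charges are IAO charges, at B3LYP-D3(BJ)/def2-SVP.

What could one foresee from the drawing alone? The forecaster reasoned that two strong bonds would have to be partly broken with two others only partly made. It expected the lone pairs on nitrogen and oxygen to meet badly oriented carbon orbitals. The forecaster thought a neutral molecule would offer no strong donor for a developing cation. It expected the remaining hydroxyl on C5 and the second nitrogen to help by stabilizing partial positive charge on the carbons. It guessed a barrier height from these arguments. The forecaster reasoned that the nitrogen lone pair was the better donor. It reasoned that C5 with its two oxygens was the more electrophilic carbon. The new C5-N1 bond should therefore be further along than the breaking C5-O4 bond. It guessed a length for each of these two bonds at the transition state.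

Now to the transition state itself. The optimised structure has lengths of 1.86 Å for C5-N1 and 2.05 Å for C3-O4 and 2.16 Å for C5-O4 and 1.79 Å for C3-N1 at the transition state. Take the two bonds at C5: the forecast of 1.95 Å for C5-N1 is 0.09 Å longer than the calculated value and counts as a hit. The forecast of 2.05 Å for C5-O4 is 0.11 Å shorter than the calculated value and counts as a hit.

How far has each bond come? Of the two forming bonds, the bond order of C5-N1 at the transition state, 0.48, is larger than that of C3-O4, 0.31. The two breaking bonds differ as well: the bond order of C3-N1 at the transition state, 0.55, is larger than that of C5-O4, 0.22. Around C5, C5-O4 has made 80% of its change in bond order at the transition state, and C5-N1 has made 46% of its change in bond order. The blind forecast that C5-N1 would be further along than C5-O4 at the transition state does not hold: C5-O4 is further along than C5-N1 at the transition state. Around C3, C3-N1 has made 47% of its change in bond order at the transition state, and C3-O4 has made 29% of its change in bond order. C3-N1 is further along than C3-O4 at the transition state. Between the two carbon-oxygen bonds, at the transition state, C5-O4 is further along than C3-O4, and along the path C5-O4 changes before C3-O4.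

Where between reactant and product does this structure lie? On average the four forming and breaking bonds stand at 50% of their change in bond order at the transition state, and the transition state is central. The path runs in one stage, with a synchronicity of 0.80 at the transition state.

That leaves the cost of the trade. The level is ωB97M-V/def2-TZVP//B3LYP-D3(BJ)/def2-SVP in the gas phase and the energies are given in electronic energy, unless something else is named; a barrier is counted from the minimum at the reactant end of the path. For the exchange of N1 and O4, the calculation gives a 97.3 kcal/mol barrier in electronic energy above the minimum at the reactant end of the path at ωB97M-V/def2-TZVP//B3LYP-D3(BJ)/def2-SVP in the gas phase. The blind forecast of 52.0 kcal/mol for the barrier in electronic energy above the minimum at the reactant end of the path at ωB97M-V/def2-TZVP//B3LYP-D3(BJ)/def2-SVP in the gas phase lies 45.3 kcal/mol under the calculated value. The step ends at the product with a reaction energy in electronic energy between the minima at the two ends of the path at ωB97M-V/def2-TZVP//B3LYP-D3(BJ)/def2-SVP in the gas phase that comes to 1.9 kcal/mol.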